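`C[Si](C)(C)/[C:7](=[CH:2]/[CH:4]=[N:9]/C)[CH3:5]>>C[Si](C)(C)[C:7](/[CH:2]=[CH:4]\[NH:9]C)=[CH2:5]`

`C/[N:9]=[CH:4]/[CH:2]=[C:7](/c1cccc([N+](=O)[O-])c1)[CH3:5]>>C[NH:9]/[CH:4]=[CH:2]\[C:7](c1cccc([N+](=O)[O-])c1)=[CH2:5]`

The pair shown is made of two reactions of a single class: each time, from left to right as drawn, a [1,5] sigmatropic shift of hydrogen from a methyl group, cis to the imine carbon and facing the lone pair of nitrogen, to the nitrogen of a 1-azadiene, giving a dienamine.

One group separates the two reactions: the substituent on C7, which is trimethylsilyl in the trimethylsilyl member and 3-nitrophenyl in the 3-nitrophenyl member. On the left-hand side of each reaction stands the azadiene: N9, bearing a methyl group, is doubly bonded to C4, C4 is singly bonded to C2, and C2 is doubly bonded to C7, which carries the methyl carbon C5 with its hydrogen H5. On the right-hand side stands the dienamine, with C5 as a methylene end on C7 and with the former H5 on N9.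

The bond changes are the same in both members. The right-hand side has the new bond H5-N9, and H5-C5 is lost. C5-C7 rises to a double bond, and C2-C4 rises to a double bond. C7-C2 drops to a single bond, and C4-N9 drops to a single bond.

The varied group is attached to C7 on both sides, directly on an atom whose bonds change. In the trimethylsilyl member, silicon is the atom bound to C7. In the 3-nitrophenyl member, a ring carbon is bound to C7, and the nitro group stands on the ring, meta to that carbon, away from the atoms whose bonds change.

Right-hand side less left-hand side, taken between the reactant and the product, each at its lowest located minimum: that is either member's reaction energy; structures are not part of the comparison: reactants and products are those optimised at B3LYP-D3(BJ)/def2-SVP for both levels; which member has the lower, that is the more negative, reaction energy is said only for differences above 1.0 kcal/mol; neither the kind of energy nor the medium changes: each number is an electronic reaction energy in the gas phase.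

The trimethylsilyl member has a reaction energy of 2.2 kcal/mol at M06-2X/def2-TZVP, the 3-nitrophenyl member one of 0.8 kcal/mol: the 3-nitrophenyl member is lower in reaction energy by 1.4 kcal/mol.

At ωB97M-V/def2-TZVP the trimethylsilyl member shows a reaction energy of 3.3 kcal/mol, the 3-nitrophenyl member one of 1.7 kcal/mol, so that the 3-nitrophenyl member lies 1.6 kcal/mol lower.

Subtracting the trimethylsilyl member's reaction energy from the 3-nitrophenyl member's gives the energy of a formal exchange: the 3-nitrophenyl member's reaction forwards, the trimethylsilyl member's backwards.

From M06-2X/def2-TZVP to ωB97M-V/def2-TZVP, +1.1 kcal/mol is the shift of the trimethylsilyl member's reaction energy and +0.9 kcal/mol that of the 3-nitrophenyl member's; the difference reads -1.4 kcal/mol at M06-2X/def2-TZVP and -1.6 kcal/mol at ωB97M-V/def2-TZVP and so changes by 0.2 kcal/mol.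

The count for this class covers 163 pairs built from 135 reactions: a pair's difference changes by a median of 0.3 kcal/mol, against 1.0 kcal/mol for a reaction energy alone, both as sizes; in eight pairs out of ten the change is 0.6 kcal/mol or less; a lower member is named at M06-2X/def2-TZVP in 125 pairs; at ωB97M-V/def2-TZVP that member stays lower in 117, gives way in none, and the call is too close in 8; this pair is one of the pairs counted for the class.

If a further pair from the class is to be judged, estimate the difference at ωB97M-V/def2-TZVP by the one at M06-2X/def2-TZVP; eight times out of ten the two lie within 0.6 kcal/mol; the ranking is kept in 117 of 125 ranked pairs; for a single reaction energy the median shift is 1.0 kcal/mol: at least twice a difference's 0.3 kcal/mol; the accuracy of either level is not what these counts test.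

Carried over unchanged, this pair's difference would be off by 0.2 kcal/mol, within the 0.6 kcal/mol allowed; and the 3-nitrophenyl member keeps the lower reaction energy from M06-2X/def2-TZVP to ωB97M-V/def2-TZVP.

How often such an estimate holds was counted on some computed cases of the class; for further cases it may hold less often.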